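Notes to self on one ring-opening step, forecast against calculation. What the forecaster could see: the drawn structures, the list of bonds that change, the level and the medium. What it could not see: any computed number, whether energy, length or bond order.

The structures. The reactant `[H]/N=C1/C/[C:2](=N/[H])[O:6][CH:1]1C` is a five-membered ring holding O6 between C1 and C2. C1 carries a methyl group and H1. C2 carries an exocyclic imine nitrogen. The product `[H]/N=C(/C/[CH:2]=N/[H])[C:1](C)=[O:6]` is an open chain. Reading one against the other: C2-H1 forms, C1-H1 breaks, C2-O6 breaks, and C1-O6 rises to a double bond. The reacting atoms form a ring of four atoms at the saddle point: C1, O6, C2 and H1.

The forecast, briefly. The forecaster reasoned that a hydrogen shift through so tight a four-centre arrangement should be costly. It thought that the substituents would help somewhat. In the forecaster's view the hydrogen on C1 was hydridic, since C1 sits next to O6 and would end as a ketone carbon. The forecaster judged C2 to be a good hydride acceptor, and it reasoned that this and the emerging carbonyl should bring the barrier below that of a purely hydrocarbon shift of the same kind. For the geometry, the forecaster pictured the hydrogen roughly midway in its transfer, so that C2-H1 would stand a little beyond a normal bond length. C2-O6 was expected to be stretched but still some way from broken. The forecaster argued that the driving force should pull the saddle point toward the reactant side, while the four-centre geometry should force bond reorganisation before it. The forecaster concluded that the transition state would be central.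

Now the calculation, geometry before energy. For reference, the starting ring has C1-H1 measuring 1.11 Å at the reactant end of the path and C2-O6 measuring 1.37 Å. The migrating hydrogen comes next: the optimised saddle point has C2-H1 measuring 1.69 Å at the transition state. The forecast of 1.35 Å for C2-H1 is 0.34 Å shorter than the calculated value. Its partner on the giving side is C1-H1 measuring 1.31 Å. The ring bond to oxygen is found with C2-O6 measuring 2.23 Å. On that distance, the forecast of 1.90 Å for C2-O6 is 0.33 Å shorter than the calculated value.

How far has each bond come? A convention is needed here: by bond order is meant the Wiberg bond order in the IAO basis, by charge the IAO charge, at B3LYP-D3(BJ)/def2-SVP. Bond by bond, C2-O6 has made 76% of its change in bond order at the transition state, and C1-H1 has made 38% of its change in bond order. For the new bond, C2-H1 has made 24% of its change in bond order. The carbonyl in the making shows a C1-O6 bond order of 1.29. As for the sequence, along the path C2-O6 changes before C2-H1, and along the path C1-H1 and C2-H1 change together. The path has a single stage. The analysis of the bond changes comes with a synchronicity of 0.68 at the transition state. On average the three forming and breaking bonds stand at 46% of their change in bond order at the transition state. Where the saddle point sits on the path: the blind forecast that the transition state would be central holds: the saddle point is central.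

Charges, each beside its reactant value. O6 goes from a charge of -0.36 e on O6 at the reactant end of the path to a charge of -0.59 e on O6 at the transition state. H1 goes from a charge of 0.14 e on H1 at the reactant end of the path to a charge of -0.01 e on H1 at the transition state.

Energies close the notes. The convention: energies are given in electronic energy at M06-2X/def2-TZVP//B3LYP-D3(BJ)/def2-SVP in the gas phase, unless something else is named, and a barrier is counted from the minimum at the reactant end of the path. The two ends of the path are separated by a reaction energy in electronic energy between the minima at the two ends of the path at M06-2X/def2-TZVP//B3LYP-D3(BJ)/def2-SVP in the gas phase that comes to 15.2 kcal/mol. At this level the step is uphill, so the forecaster's guess of a driving force does not hold. Across the levels, the barrier in electronic energy above the minimum at the reactant end of the path in the gas phase, always with the saddle point and the minima on both sides as optimised at B3LYP-D3(BJ)/def2-SVP, comes to 86.0 kcal/mol at B3LYP-D3(BJ)/def2-SVP, 89.1 kcal/mol at ωB97M-V/def2-TZVP and 91.1 kcal/mol at M06-2X/def2-TZVP. The blind forecast of 44.0 kcal/mol for the barrier in electronic energy above the minimum at the reactant end of the path at M06-2X/def2-TZVP//B3LYP-D3(BJ)/def2-SVP in the gas phase lies 47.1 kcal/mol under the calculated value.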